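`Fc1ccccc1[C:4]#[N+:8][S-:3].COC(=O)[CH:5]=[CH2:9]>>COC(=O)[C@@H:5]1[S:3][N:8]=[C:4](c2ccccc2F)[CH2:9]1`

`COC(=O)C[C:4]#[N+:8][S-:3].COC(=O)[CH:5]=[CH2:9]>>COC(=O)C[C:4]1=[N:8][S:3][C@@H:5](C(=O)OC)[CH2:9]1`

The two reactions shown share their class: either one, taken from left to right as drawn, is a 1,3-dipolar cycloaddition of a nitrile sulfide to an alkene.

The 2-fluorophenyl member and the (methoxycarbonyl)methyl member have the same alkene on the left-hand side: C5 carries a methyl ester group and is doubly bonded to the terminal methylene carbon C9. The other left-hand molecule has the same chain of three atoms in both members, with C4 triply bonded to N8 and N8 bonded to S3; N8 bears a formal positive charge and S3 a formal negative charge. The right-hand side of each reaction is one molecule without formal charges, built on a five-membered ring of C4, C9, C5, S3 and N8. Two bonds form, C4-C9 and S3-C5. C9-C5 drops to a single bond. C4-N8, triple on the left-hand side, is a double bond on the right-hand side. The one group that is changed is the substituent on C4. In the 2-fluorophenyl member it is a benzene ring bonded to C4 through one ring carbon, with fluorine on a neighbouring ring carbon. In the (methoxycarbonyl)methyl member it is a methylene carbon bonded to C4 and carrying a methyl ester group. On both sides of each reaction this group sits directly on C4, an atom whose bonds change, and its fluorine or its ester group lies further off.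

Right-hand side less left-hand side, taken between the separate, relaxed molecules of the two sides: that is either member's reaction energy; the same structures, those optimised at B3LYP-D3(BJ)/def2-SVP, are used at both levels; the four reaction energies are electronic energies, computed for the gas phase; lower means further towards the negative; at 1.0 kcal/mol or less apart, two reaction energies are too close to call.

Taken at B3LYP-D3(BJ)/def2-SVP, the reaction energy is -44.3 kcal/mol in the 2-fluorophenyl member's case and -47.9 kcal/mol in the (methoxycarbonyl)methyl member's; the difference comes to 3.6 kcal/mol, and the lower value belongs to the (methoxycarbonyl)methyl member.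

The reaction energies at ωB97M-V/def2-TZVP are -52.1 kcal/mol (the 2-fluorophenyl member) and -54.5 kcal/mol (the (methoxycarbonyl)methyl member): the (methoxycarbonyl)methyl member is lower in reaction energy by 2.4 kcal/mol.

Subtracting the 2-fluorophenyl member's reaction energy from the (methoxycarbonyl)methyl member's gives the energy of a formal exchange: the (methoxycarbonyl)methyl member's reaction forwards, the 2-fluorophenyl member's backwards.

Putting ωB97M-V/def2-TZVP in place of B3LYP-D3(BJ)/def2-SVP shifts the 2-fluorophenyl member's reaction energy by -7.8 kcal/mol and the (methoxycarbonyl)methyl member's by -6.6 kcal/mol; the difference was -3.6 kcal/mol and becomes -2.4 kcal/mol: a change of 1.2 kcal/mol.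

Within the class (1,131 counted pairs from 621 reactions), 0.5 kcal/mol is the median size of a difference's change, 7.4 kcal/mol that of a reaction energy's shift; in eight pairs out of ten the change is 1.1 kcal/mol or less; a lower member is named at B3LYP-D3(BJ)/def2-SVP in 879 pairs; at ωB97M-V/def2-TZVP that member stays lower in 798, gives way in none, and the call is too close in 81; that count includes this pair.

If the pair is a new one of this class, carry the difference at B3LYP-D3(BJ)/def2-SVP over unchanged; eight times out of ten the difference at ωB97M-V/def2-TZVP lies within 1.1 kcal/mol of that; of the 879 ranked pairs the ranking survives in 798; for a single reaction energy the median shift is 7.4 kcal/mol, two times the difference's 0.5 kcal/mol or more; the 1.1 kcal/mol reflects how the differences scatter, not how accurate either level is.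

Held against that rule, this pair's difference changes by 1.2 kcal/mol, outside the rule's 1.1 kcal/mol; the (methoxycarbonyl)methyl member stays the lower member, at B3LYP-D3(BJ)/def2-SVP and at ωB97M-V/def2-TZVP.

How often such an estimate holds was counted on some computed cases of the class; for further cases it may hold less often.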